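Exam question: what is the barrier of this step, and which numbers can stand under that name?

The groups on the reacting atoms can be read off the drawing: `N(c1scc(C)n1)C(=O)c1cc(cc(F)c1)Oc1c([nH]c[n:9]c1)=[18O].C[CH2:2][Br:5]>>[n+:9]1([CH2:2]C)cc(c([nH]c1)=[18O])Oc1cc(cc(c1)F)C(=O)Nc1nc(C)cs1.[Br-:5]`. The substrate holds a six-membered ring with two nitrogens. N9 is the ring nitrogen that bears no hydrogen, and each of its two ring neighbours is a carbon bearing one hydrogen. One neighbour is bonded to the carbon with the aryloxy group, the other to the second ring nitrogen, which bears a hydrogen. In the bromoethane, C2 bears Br5, a methyl group and two hydrogens. In the product, N9 bears the ethyl group and a formal positive charge, and Br5 is bromide. N9-C2 forms and C2-Br5 breaks.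

As drawn, the step is an SN2 attack on an alkyl halide by a pyridine-type nitrogen.

How high is the saddle point? In which kind of energy is that height given, and from which zero?

Now the height: numbers mean gas-phase electronic energy, counted from the separate molecules, except where stated. Both geometries and energies come from OrbMol v2 (a neural network potential). The step has a barrier of 35.9 kcal/mol, in electronic energy, above the separate molecules. A single initial conformer underlies the barrier.

What happens to this number with the kind of energy? The treatment of low modes after Grimme gives each vibration an entropy between that of a harmonic oscillator and that of a free rotor, nearer the rotor the softer the vibration, and it leaves zero-point energy and enthalpy harmonic. On the scale of free energy (low modes treated after Grimme, 1 atm and 298 K), the barrier from the isolated molecules is 12.7 kcal/mol above its value in electronic energy. Quoted this way, this step has a barrier of 48.6 kcal/mol, in free energy, above the separated molecules.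

From where is the barrier counted? The two partners offer two zeros, one with the molecules apart and one with them paired. Counting from the two partners' complex instead of the separated molecules puts 2.1 kcal/mol on the electronic barrier. The step then shows a barrier of 38.0 kcal/mol, in electronic energy, above the complex of the two partners. Its free-energy counterpart is a barrier of 40.1 kcal/mol, in free energy, above the partners' complex. The potential imitates ωB97M-V with def2-TZVPD.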